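In `Brc1ccc([C:8]([S:2][CH2:6][CH:7]=[CH2:3])=[CH2:9])cc1` the sulfur S2 links two unsaturated fragments. On one side stands the allyl chain C6, C7, C3; on the other the vinyl unit of C8 and its methylene end C9. C8 also carries the bromophenyl ring, with the bromine at the position opposite to C8. The product `Brc1ccc([C:8](=[S:2])[CH2:9][CH2:3][CH:7]=[CH2:6])cc1` requires that C9-C3 forms and S2-C6 breaks. In the drawn structures C8-S2 rises to a double bond and C9-C8 drops to a single bond. Likewise C6-C7 rises to a double bond and C7-C3 drops to a single bond. The reacting atoms form a ring of six atoms at the saddle point, in a chair shape.

The forecaster reasoned that the bond from sulfur to the allyl carbon would be cheap to stretch, and it reasoned that the barrier should therefore lie under that of the oxygen analogue. The aryl group was expected to support reactant, saddle point and product about evenly. The bromine was expected to be a spectator. For the reaction energy the forecaster argued that a thiocarbonyl would be a poor bond beside a carbonyl, so that the step should release only a small amount of energy.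

The convention comes next: what follows is electronic energy at ωB97M-V/def2-TZVP on geometries from B3LYP-D3(BJ)/def2-SVP in the gas phase wherever nothing else is named, with each barrier counted from the reactant at its lowest located minimum. For this saddle point the calculation gives a 25.8 kcal/mol barrier in electronic energy above the reactant at its lowest located minimum at ωB97M-V/def2-TZVP//B3LYP-D3(BJ)/def2-SVP in the gas phase. On the height of the step, the blind forecast of 27.0 kcal/mol for the barrier in electronic energy above the reactant at its lowest located minimum at ωB97M-V/def2-TZVP//B3LYP-D3(BJ)/def2-SVP in the gas phase lies 1.2 kcal/mol over the calculated value and counts as a hit. The blind forecast of -5.0 kcal/mol for the reaction energy in electronic energy between the separate, relaxed molecules of the two sides at ωB97M-V/def2-TZVP//B3LYP-D3(BJ)/def2-SVP in the gas phase lies 2.7 kcal/mol under the calculated value.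

The same saddle point can be quoted in other kinds of energy. Zero-point energy is the vibrational energy that a molecule keeps even in its lowest vibrational state. Including it, going from electronic energy to electronic energy with zero-point energy at B3LYP-D3(BJ)/def2-SVP in the gas phase moves the barrier, counted from the reactant at its lowest located minimum, by 0.0 kcal/mol, which counts as about the same. For the enthalpy, going from electronic energy to enthalpy at B3LYP-D3(BJ)/def2-SVP in the gas phase moves the barrier, counted from the reactant at its lowest located minimum, by 0.7 kcal/mol, which counts as about the same. The thermal terms then lead to a 26.2 kcal/mol barrier in free energy (harmonic, 1 atm) above the reactant at its lowest located minimum at ωB97M-V/def2-TZVP//B3LYP-D3(BJ)/def2-SVP in the gas phase. With the other treatment of the low modes one finds a 26.3 kcal/mol barrier in free energy (low modes after Grimme, 1 atm) above the reactant at its lowest located minimum at ωB97M-V/def2-TZVP//B3LYP-D3(BJ)/def2-SVP in the gas phase, and at the other standard state a 26.3 kcal/mol barrier in free energy (low modes after Grimme, 1 M) above the reactant at its lowest located minimum at ωB97M-V/def2-TZVP//B3LYP-D3(BJ)/def2-SVP in the gas phase.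

The level of theory is the next variable: on the geometries optimised at B3LYP-D3(BJ)/def2-SVP, the saddle point's and those of the minima on both sides, the barrier in electronic energy above the reactant at its lowest located minimum in the gas phase comes to 19.0 kcal/mol at B3LYP-D3(BJ)/def2-SVP, 20.8 kcal/mol at PBE0-D3(BJ)/def2-TZVP, 24.4 kcal/mol at ωB97X-D/def2-SVP and 25.8 kcal/mol at ωB97M-V/def2-TZVP. Against the geometry's own level, going from B3LYP-D3(BJ)/def2-SVP to PBE0-D3(BJ)/def2-TZVP//B3LYP-D3(BJ)/def2-SVP, in electronic energy in the gas phase, raises the barrier, counted from the reactant at its lowest located minimum, by 1.8 kcal/mol. In the same way, going from B3LYP-D3(BJ)/def2-SVP to ωB97X-D/def2-SVP//B3LYP-D3(BJ)/def2-SVP, in electronic energy in the gas phase, raises the barrier, counted from the reactant at its lowest located minimum, by 5.4 kcal/mol.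

The medium remains. For toluene, going from the gas phase to the SMD (solvation model based on density) continuum model of toluene at B3LYP-D3(BJ)/def2-SVP, in electronic energy, moves the barrier, counted from the reactant at its lowest located minimum, by 1.0 kcal/mol, which counts as about the same. For acetonitrile, going from the gas phase to the SMD (solvation model based on density) continuum model of acetonitrile at B3LYP-D3(BJ)/def2-SVP, in electronic energy, lowers the barrier, counted from the reactant at its lowest located minimum, by 1.5 kcal/mol.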